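The bonds to be made are read from `Br[C:7]#[N+:6][O-:1].[CH2:4]=[O:8]>>Br[C:7]1=[N:6][O:1][CH2:4][O:8]1`: C7-O8 and O1-C4. The step drawn here, read from left to right, is a 1,3-dipolar cycloaddition of a nitrile oxide to a carbonyl group.

Nothing in the drawing breaks outright: every atom on the left keeps all of its old neighbours on the right, and the changes to the old bonds are changes of order. The first reactant, `Br[C:7]#[N+:6][O-:1]`, is an open chain with bromine on C7, a triple bond from C7 to N6, and O1 at the other end. It carries two formal charges on neighbouring atoms, plus on N6 and minus on O1. The second reactant, `[CH2:4]=[O:8]`, is formaldehyde: C4 bears two hydrogens and a double bond to O8. Bromine is thus the one substituent at the reacting atoms of the nitrile oxide, and formaldehyde brings hydrogens alone.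

The drawn step pairs C7 with O8 and O1 with C4: the carbon end of the nitrile oxide meets the carbonyl oxygen, and its oxygen end meets the carbonyl carbon. The C7-N6 triple bond drops to a double bond, and the O8-C4 double bond drops to a single bond. The O1-N6 bond is drawn single on both sides of the arrow. The formal charges are gone from the product, `Br[C:7]1=[N:6][O:1][CH2:4][O:8]1`. What is new in it is a ring of five atoms, closed by the two new bonds, in which C7 now bears bromine and O8, and C4 stands as a methylene carbon between O1 and O8.

Counted from the separated molecules: electronic energies, gas phase, geometries from B3LYP-D3(BJ)/def2-SVP throughout. Between M06-2X/def2-TZVP and ωB97M-V/def2-TZVP this step's barrier moves by -3.0 kcal/mol: from 12.4 kcal/mol to 9.4 kcal/mol. The class's own record, 42 steps computed alike: a median move of -3.3 kcal/mol, eight of ten from -3.6 kcal/mol to -2.8 kcal/mol: this step lies inside that span. The barrier at M06-2X/def2-TZVP with the class's median added came within 0.5 kcal/mol of the barrier at ωB97M-V/def2-TZVP in eight of ten or more of these steps: allow for as much on a next step of the class. This step's own sum, 9.1 kcal/mol, misses its barrier at ωB97M-V/def2-TZVP by 0.3 kcal/mol: within the allowance; taken as it is, the barrier at M06-2X/def2-TZVP misses that at ωB97M-V/def2-TZVP by 3.0 kcal/mol; this step is itself among the 42 steps counted.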